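Bonds to make and break, from `CC(=O)OC[C:7]([N-:9][N+:6]#[C:2]C)=[O:1]>>CC(=O)OC[c:7]1[n:9][n:6][c:2](C)[o:1]1`: C2-O1 is the one new bond to make, nothing comes apart outright, and N9-C7, C2-N6 and C7-O1 each change order.

As drawn, from left to right, this step is a ring closure of an N-acyl nitrile imine to a 1,3,4-oxadiazole.

Start with the reactant and read it along the reacting atoms. C2 carries a methyl group and a triple bond to N6. N6 has the positive formal charge and a single bond to N9. N9 has the negative formal charge and a single bond to C7. C7 is the carbonyl carbon of the acyl group: it has a double bond to O1, and a methylene as its other substituent. That methylene leads through an oxygen to an acetate ester, whose carbonyl and methyl group lie outside the reacting atoms. Overall the molecule is neutral, with its two opposite charges on neighbouring nitrogens. Note to self: O1, C7, N9, N6 and C2 make one open chain with O1 and C2 as its two ends, so joining the ends closes a ring.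

Now the changes, read off the two drawings, with the product written in alternating ring bonds. C2-O1 forms, tying the carbonyl oxygen to the carbon that bears the methyl group. C7-O1 drops to a single bond. N9-C7 rises to a double bond. C2-N6 drops to a double bond. The nitrogen-nitrogen link stays in place, and the methyl group on C2 and the methylene with its ester on C7 stay as they are.

New in `CC(=O)OC[c:7]1[n:9][n:6][c:2](C)[o:1]1` is a five-membered ring. O1 now bears two carbons, C2 and C7, and N6 and N9 are uncharged ring nitrogens.

B3LYP-D3(BJ)/def2-SVP for energies, geometries and harmonic frequencies alike, an ideal gas at 298.15 K and 1 atm; in this class one molecule passes through the saddle point, and barriers count from the reactant at its lowest located minimum. A Gibbs free energy of activation adds to the electronic barrier the changes in zero-point energy, thermal enthalpy and, times minus the temperature, entropy. The barrier goes from 7.6 kcal/mol in electronic energy to 8.3 kcal/mol in free energy: by +0.7 kcal/mol. The entropy term alone comes to +1.8 kcal/mol: a single molecule keeps its translation and nearly all its rotation on the way to the saddle point. 97 reactions of the class are counted: their median correction is +0.8 kcal/mol, and four of five run from +0.4 kcal/mol to +1.4 kcal/mol; here it lies inside that range. What to try on a further reaction of the class: add 0.8 kcal/mol, allow a margin of 0.6 kcal/mol; at least four cases in five stayed inside that. This reaction's own sum, 8.4 kcal/mol, misses the computed 8.3 kcal/mol by 0.1 kcal/mol: inside the margin.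

How often such an estimate holds was counted on some computed cases of the class; for further cases it may hold less often.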